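Bonds to make and break, by the atom labels of `C[c:1]1nc[cH:6][n:7][n:3]1.CC(C)[C:5]#[CH:8]>>CC(C)[c:5]1[c:1](C)nc[cH:6][cH:8]1.[N:7]#[N:3]`: C1-C5 and C6-C8 form, C1-N3 and N7-C6 break. The step drawn here, read from left to right, is a Diels-Alder reaction of a triazine or pyridazine with an alkyne in which dinitrogen leaves in the same kinetic step. From the saddle point the path followed at this level leads down to the aromatic ring and dinitrogen and passes the bicyclic adduct's geometry without stopping at a minimum. The left side holds two molecules. The triazine `C[c:1]1nc[cH:6][n:7][n:3]1` is a six-membered ring with three nitrogens and a methyl group. The alkyne `[CH:8]#[C:5]C(C)C` is a terminal one, with an isopropyl group at one end of its triple bond and a hydrogen at the other. The right side also holds two molecules. The pyridine `C[c:1]1nc[cH:6][cH:8][c:5]1C(C)C` is a six-membered ring with one nitrogen, and `[N:7]#[N:3]` is dinitrogen. C1 and C6 are opposite positions of the triazine ring, linked on one side through N3 and N7. C1 carries the methyl group and C6 a hydrogen. Of the alkyne carbons, C5 carries the isopropyl group and C8 the hydrogen. C1-C5 is the new bond between the two substituted carbons, and it places the methyl and isopropyl groups on neighbouring ring carbons of the pyridine. C6-C8 is the new bond between the two carbons with hydrogen. C5-C8, the triple bond of the alkyne, is a ring bond of the pyridine. N3-N7, a ring bond of the triazine, is the triple bond of dinitrogen. In this class two molecules become two others; both reaction energies are differences between the separate, relaxed molecules of the two sides, product side less reactant side; a single level serves throughout, B3LYP-D3(BJ)/def2-SVP in the gas phase, for geometries and harmonic frequencies too. A correction of +1.2 kcal/mol leads from this step's reaction energy of -95.3 kcal/mol in electronic energy to -94.1 kcal/mol with zero-point energy. The correction is a change in zero-point energy, the energy that every vibration keeps even at absolute zero: the product side's less the reactant side's. Over all 2,071 computed steps in which two molecules become two others, whatever their class, none larger than 23 non-hydrogen atoms, the corrections have their median at +1.2 kcal/mol; -0.2 kcal/mol to +1.8 kcal/mol holds four in five; so a step of no known class is estimated by its electronic reaction energy plus 1.2 kcal/mol, with 1.4 kcal/mol as the margin. A step run backwards has the opposite correction, though, so that estimate holds only for steps like those counted. Narrowed to this class (156 counted steps) the median correction is +1.0 kcal/mol and four in five fall between +0.6 kcal/mol and +1.4 kcal/mol; this step's own correction lies inside that range. The reaction energy with zero-point energy of a further step of this class is estimated by its electronic reaction energy plus 1.0 kcal/mol, the margin being 0.4 kcal/mol (how far that range reaches from its median); neither margin says how accurate a reaction energy is at this level: each measures the spread of the correction. For this step the coarser estimate, -94.1 kcal/mol, meets the computed value to the tenth. By the class's rule the estimate is -95.3 kcal/mol plus 1.0 kcal/mol, or -94.3 kcal/mol: a gap of 0.2 kcal/mol to the computed -94.1 kcal/mol, inside that rule's margin of 0.4 kcal/mol; the nearer estimate is the coarser one.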